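What does this ring do when it gives up carbon monoxide, and how high is the barrier of that step?

Let us begin with the groups that stand around the ring in the reaction as drawn: `COC(=O)C[C:1]1=[C:2](C)[N:8](C)[C:5](=[O:6])[C:3]1=O>>COC(=O)C[C:1](/[C:2](C)=[N:8]/C)=[C:3]=O.[C-:5]#[O+:6]`. As drawn, from left to right, this step is a loss of carbon monoxide from a pyrrole-2,3-dione to an imidoylketene.

The reactant has a five-membered ring made of C1, C2, N8, C5 and C3. C1 carries a methylene group, and that methylene leads on to a methyl ester. C2 carries a methyl group. N8 carries a second methyl group, which gives N8 three carbon neighbours: C2, C5 and that methyl. The ring has its one carbon-carbon double bond between C1 and C2. C3 and C5 are both carbonyl carbons and stand next to each other in the ring. C5 bears O6, while the oxygen on C3 has no label. C5 therefore has three neighbours: N8, C3 and O6.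

Now read across the arrow. Two ring bonds break, N8-C5 and C5-C3, and both of them end on C5. This opens the ring and releases C5 and O6 as carbon monoxide, drawn with a formal negative charge on C5 and a formal positive charge on O6. The C5-O6 bond is a double bond on the left of the arrow and a triple bond on the right. In the same step, C1-C2 drops to a single bond, C3-C1 rises to a double bond, and N8-C2 rises to a double bond. The organic product has two new units: a ketene, with C3 double-bonded to both C1 and its oxygen, and an imine, with C2 double-bonded to N8.

In this class one molecule passes through the saddle point; level, geometries and harmonic frequencies: B3LYP-D3(BJ)/def2-SVP, gas phase; both barriers count from the reactant at its lowest located minimum. The energy that vibrations keep at absolute zero, the zero-point energy, differs between starting point and saddle point: that difference is added. 51.2 kcal/mol in electronic energy, 47.8 kcal/mol with zero-point energy: a correction of -3.4 kcal/mol. In the 176 reactions counted for this class the median correction is -3.5 kcal/mol, four in five from -3.7 kcal/mol to -3.2 kcal/mol. For a further reaction of the class: its electronic barrier less 3.5 kcal/mol, margin 0.3 kcal/mol: enough in at least four of five counted reactions. Here: 51.2 kcal/mol less 3.5 kcal/mol leaves 47.7 kcal/mol, against 47.8 kcal/mol computed: 0.1 kcal/mol apart, inside the margin.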